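`CC[N:5]=[N+:1]=[N-:3].c1cc([C:4]#[CH:8])co1`

Five atoms make the ring in which the bonds change: N5, N1, N3, C4 and C8. I write the step out, and the step as drawn is `CC[N:5]=[N+:1]=[N-:3].c1cc([C:4]#[CH:8])co1>>CC[n:5]1[n:1][n:3][c:4](-c2ccoc2)[cH:8]1`. The step drawn here, read from left to right, is a 1,3-dipolar cycloaddition of an azide to an alkyne.

I read the left side now. N5 carries the ethyl group. N1 stands in the middle of the nitrogen chain and bears the formal plus charge. N3 is the end of that chain and bears the formal minus charge. On the other partner, C4 and C8 are joined by a triple bond. C8 is the terminal carbon and carries the one hydrogen. C4 carries the furan ring.

Now the right side. N5 is bonded to C8, and N3 is bonded to C4, so a ring of five atoms closes. The ring has three nitrogens in a row, N5, N1 and N3. The ethyl group stays on N5, the furan ring stays on C4, and the hydrogen stays on C8. Two bonds form: N5-C8 and N3-C4.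

Three things are open: the height of the climb, the place of its top, and the state of the new bonds there. I leave them open for now and fix my terms. Here the level is B3LYP-D3(BJ)/def2-SVP in the gas phase, energies are told in electronic energy and a barrier is measured from the complex of the two partners, save where something else is named. The bond orders are of Wiberg's kind, in the IAO basis and the charges are IAO charges.

Now I walk the path from the reactant end. My eyes stay on two pairs of atoms, N5 with C8 and N3 with C4. The point at 4% of the stretch of the path in which the bonds change has an electronic energy at B3LYP-D3(BJ)/def2-SVP in the gas phase of 14.0 kcal/mol above the complex of the two partners, with 2.41 Å for N5-C8 (bond order 0.09), 2.57 Å for N3-C4 (0.07).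

Where does the transition state lie? The transition state comes at 29% of the stretch of the path in which the bonds change.

How high is that saddle point? The calculation gives a barrier that comes to 19.5 kcal/mol in electronic energy above the complex of the two partners at B3LYP-D3(BJ)/def2-SVP in the gas phase. Right beside it stands a barrier that comes to 23.5 kcal/mol in electronic energy above the complex of the two partners at ωB97M-V/def2-TZVP//B3LYP-D3(BJ)/def2-SVP in the gas phase.

Does that place count as early or late? Early or late is judged here by the bond orders: on average the two forming bonds have come 22% of their way at the transition state (early under 40%, late over 60%), which makes it early; the place on the way, in per cent of the stretch, is a second measure.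

I commit to the shape of the whole climb as well. The path runs in one stage.

I turn to N5-C8 and N3-C4 again, now near the close of the stretch. The point at 96% of the stretch of the path in which the bonds change has an electronic energy at B3LYP-D3(BJ)/def2-SVP in the gas phase of 52.2 kcal/mol below the complex of the two partners, with 1.43 Å for N5-C8 (bond order 1.19), 1.47 Å for N3-C4 (1.19).

The path goes on beyond the point at 96% of that stretch: the energy there is still 17.4 kcal/mol above the minimum at the product end of the path. For the step as drawn, the calculation finds a reaction energy that comes to -69.6 kcal/mol in electronic energy between the minima at the two ends of the path at B3LYP-D3(BJ)/def2-SVP in the gas phase.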